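Bonds to break and make in `O=[C:3]1[CH2:1][C@@:8](c2ccccc2)(c2ccc(Br)cc2)[O:6]1>>O=[C:3]=[O:6].Brc1ccc([C:8](c2ccccc2)=[CH2:1])cc1`: C1-C3 breaks, C8-O6 breaks, C1-C8 rises to a double bond and O6-C3 rises to a double bond. No atom pair that is unbonded in the lactone ends up bonded in the products, so making a bond here means adding a second bond between neighbours.

Note to self, reading the reactant `O=[C:3]1[CH2:1][C@@:8](c2ccccc2)(c2ccc(Br)cc2)[O:6]1`: the ring has four atoms, C3, C1, C8 and O6 in that order. C3 is the carbonyl carbon of the lactone, double-bonded to its exocyclic oxygen and joined to C1 and to the ring oxygen O6. C1 is a methylene with two hydrogens. C8 is a quaternary carbon carrying a phenyl ring and a para-bromophenyl ring, and it is a stereocentre as drawn.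

The two bonds that break sit opposite each other in the ring, and so do the two that rise to double bonds. The ring therefore comes apart into two pairs of atoms. C3 and O6 leave with the carbonyl oxygen as carbon dioxide `O=[C:3]=[O:6]`, where C3 carries two double bonds, one of them to O6. C1 and C8 stay in the alkene `[CH2:1]=[C:8](c1ccccc1)c1ccc(Br)cc1`: C1 is now a terminal methylene, still with its two hydrogens, and C8 keeps both aryl rings and is no longer a stereocentre. Both aryl rings and the bromine are drawn unchanged on the two sides. No hydrogen moves, and no formal charge is drawn on either side. One molecule goes in and two come out.

How high is the saddle point between the lactone and this pair of products?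

No structure was relaxed in a solvent: each number there rests on single points at the gas-phase geometries and is set against the gas phase; energies are electronic, at B3LYP-D3(BJ)/def2-SVP, the barrier counted from the minimum at the reactant end of the path; 0.5 kcal/mol or less counts as about the same. For this saddle point the calculation gives a barrier of 27.0 kcal/mol in the gas phase. In the conductor-like model acetonitrile lowers the barrier by 6.7 kcal/mol and toluene lowers it by 3.4 kcal/mol. In SMD acetonitrile lowers the barrier by 5.4 kcal/mol and toluene lowers it by 2.6 kcal/mol. Between the conductor-like model and SMD the barrier differs most for acetonitrile: by 1.3 kcal/mol, SMD's being the higher. By charge is meant the IAO charge. The labelled atoms are C1, C3, O6 and C8, the ring atoms of the lactone as drawn: C1-C3 and C8-O6 break, and C1-C8 and O6-C3 rise to double bonds. The labelled atoms bear 0.22 e more charge, whatever its sign, at the transition state than at the reactant end of the path. In every 100 steps computed alike whose labelled atoms bear over 0.10 e more charge, signs aside, at the transition state, acetonitrile in the conductor-like model lowers the barrier in 64, raises it in 16 and leaves it about the same in 20: this step belongs to the 64 with the lower barrier; in SMD acetonitrile lowers this step's barrier. With the geometries unchanged, a better level, ωB97M-V/def2-TZVP, gives this step a gas-phase barrier of 34.7 kcal/mol.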